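`CC(=O)[N:4]=[S@:8](c1ccncc1)[CH2:2][C:7](C)=[CH2:1]`

C1-N4 has to form and C2-S8 has to break in `CC(=O)[N:4]=[S@:8](c1ccncc1)[CH2:2][C:7](C)=[CH2:1]>>CC(=O)[N:4]([CH2:1][C:7](C)=[CH2:2])[S:8]c1ccncc1`.

The step drawn here, read from left to right, is a [2,3] rearrangement of an allyl sulfilimine to an N-allyl sulfenamide.

What surrounds the sulfur in the reactant? S8 carries three groups: N4 through a double bond, the methylene carbon C2, and a pyridine ring, bonded through the ring carbon para to the ring nitrogen. S8 is drawn as a stereocentre. N4 bears an acetyl group and has no hydrogen.

What does the carbon chain look like at each end? In the reactant C2 is a methylene carbon between S8 and C7, and C1 is a terminal methylene carbon, double-bonded to C7. C7 bears a methyl group. In the product C2 is the terminal methylene carbon and C1 is the methylene carbon single-bonded to C7. C7-C2 rises to a double bond, and C1-C7 drops to a single bond.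

What does the product look like around nitrogen and sulfur? N4 has three neighbours in the sulfenamide: the acetyl carbon, C1 and S8. S8 has two, N4 and the pyridine ring carbon, and it carries no stereo mark. The bond between the nitrogen and the sulfur is drawn double in the reactant and single in the product.

A solvent model enters by single points alone, on the geometries optimised in the gas phase; barriers are told in electronic energy, at B3LYP-D3(BJ)/def2-SVP; each barrier stands above the reactant at its lowest located minimum. The barrier of this step is 11.9 kcal/mol in a conductor-like polarizable continuum model of acetonitrile, 11.3 kcal/mol in the SMD (solvation model based on density) continuum model of acetonitrile, a shift of -0.6 kcal/mol with the change of model.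

In the class as counted, 70 steps, the median of the shifts is -0.7 kcal/mol, and -0.8 kcal/mol to -0.4 kcal/mol is the span of eight in ten; this step is one of the counted; it lies within that span.

For a further step that belongs to this class, the class's rule gives that step's barrier in the SMD model of acetonitrile as the one in the conductor-like model of acetonitrile less 0.7 kcal/mol, the margin being 0.3 kcal/mol (so far does the span reach from its median); the margin is on the shift alone, not on how true either model is. Worked through for this step, 11.9 kcal/mol less 0.7 kcal/mol equals 11.2 kcal/mol, while the SMD model of acetonitrile gives 11.3 kcal/mol, and that leaves 0.1 kcal/mol, inside the margin; with nothing taken off the gap would be 0.6 kcal/mol. On the same geometries the more reliable ωB97M-V/def2-TZVP puts this step's gas-phase barrier 10.5 kcal/mol higher than B3LYP-D3(BJ)/def2-SVP does.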